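`c1cc([C:6]#[N+:3][S-:7])ccc1C1CC1.Cl[C:5]#[CH:1]`

Bonds to make: C6-C1 forms, and S7-C5 forms. Nothing is drawn as breaking. C6-N3 and C1-C5 are triple in the drawn reactants and ring bonds in the drawn product. The whole change with its labels: `c1cc([C:6]#[N+:3][S-:7])ccc1C1CC1.Cl[C:5]#[CH:1]>>Cl[c:5]1[s:7][n:3][c:6](-c2ccc(C3CC3)cc2)[cH:1]1`.

Now the two molecules. The first is `[S-:7][N+:3]#[C:6]c1ccc(C2CC2)cc1`. Reading along its reacting end, C6 is triply bonded to N3, and N3 is bonded to S7. N3 carries a formal plus charge and S7 a formal minus charge. S7 is terminal, with no other substituent. C6 has one substituent, a benzene ring, and that ring carries a cyclopropyl group para to C6. The cyclopropyl group is a ring of three carbons, drawn the same on both sides of the arrow.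

The second molecule is `[CH:1]#[C:5]Cl`, chloroacetylene. It has just two carbons: C5 carries the chlorine and C1 carries the hydrogen.

So the orientation as drawn puts the chlorine-bearing carbon on sulfur and the hydrogen-bearing carbon on the carbon that holds the aryl group.

The product is `Cl[c:5]1[cH:1][c:6](-c2ccc(C3CC3)cc2)[n:3][s:7]1`, an isothiazole, with a five-membered ring and no formal charges. Going round the ring: S7, N3, C6, C1, C5, and back to S7. S7 stays bonded to N3, so sulfur and nitrogen are ring neighbours.

Where everything ends up: the chlorine stays on C5, which is now next to S7. The para-cyclopropylphenyl group stays on C6, which sits between N3 and C1. The hydrogen stays on C1, the ring carbon between C6 and C5.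

As drawn, this reaction is a 1,3-dipolar cycloaddition of a nitrile sulfide to an alkyne; a card of that class is counted over 41 such reactions that we have computed ourselves, each with a path that joins its two ends; all of them are computed here along the path that bonds the substituted carbon of the alkyne to the sulfur end of the dipole, and pair a nitrile sulfide with a terminal alkyne; this reaction, of which the same holds, is not among them. The level is ωB97M-V/def2-TZVP//B3LYP-D3(BJ)/def2-SVP in the gas phase, the energies are electronic, and a barrier counts from the separated molecules. From 5.6 kcal/mol to 11.5 kcal/mol run the middle eight tenths of the card's barriers; their median, 8.4 kcal/mol, is what the card estimates for this reaction. Tried on its own members, each left out in turn, the median of the others misses the calculated barrier by 1.9 kcal/mol on the mean; 44% of these estimates lie within two kcal/mol. Calculated, this reaction's barrier is 12.4 kcal/mol. Against the card's middle eight tenths this barrier lies over the span's upper end. At 4.0 kcal/mol too low, the estimate's miss is larger than the card's mean error of 1.9 kcal/mol. At the saddle point, C6-C1: between 2.16 Å and 2.36 Å in eight of ten of the card's reactions, 2.24 Å in their median, which is the estimate, 2.32 Å in the calculation, 0.08 Å apart; S7-C5: between 2.71 Å and 3.32 Å in eight of ten of the card's reactions, 2.85 Å in their median, which is the estimate, 2.75 Å in the calculation, 0.10 Å apart. Of the two forming bonds, estimate and calculation have the same one as the longer: S7-C5. As judged by how far its bonds have changed, the saddle point is early.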